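Which atoms of these two molecules join up in this step, and what does each molecule bring to it?

Start with the groups at the reacting atoms, read off the step as drawn: `C[CH:5]=[N+:7]=[N-:1].O=S(=O)(c1ccc(Cl)cc1)[C:6]#[N:4]>>C[C@@H:5]1[N:7]=[N:1][N:4]=[C:6]1S(=O)(=O)c1ccc(Cl)cc1`. As drawn, from left to right, this step is a 1,3-dipolar cycloaddition of a diazo compound to a nitrile.

On the left stand two molecules. The diazo compound `C[CH:5]=[N+:7]=[N-:1]` has a chain of C5, N7 and N1. C5, the carbon end of that chain, carries one methyl group and one hydrogen. N7, in the middle, bears the formal positive charge, and the terminal N1 bears the formal negative charge. The nitrile `[N:4]#[C:6]S(=O)(=O)c1ccc(Cl)cc1` has its cyano group bonded through C6 to the sulfur of a sulfonyl group, whose other substituent is a benzene ring with a chlorine para to the sulfur. N4 is the terminal nitrogen of the cyano group and carries no substituent.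

On the right stands one molecule, `C[C@@H:5]1[N:7]=[N:1][N:4]=[C:6]1S(=O)(=O)c1ccc(Cl)cc1`. Two bonds are new: C5-C6 forms between the two carbons, and N1-N4 forms between the two terminal nitrogens. They close a ring of five atoms: C5, N7, N1, N4 and C6. No pair of atoms bonded on the left is parted on the right. C5-N7 drops to a single bond. C6-N4, a triple bond on the left, is a double bond on the right. The formal charges on N7 and N1 are gone, and the product is drawn with none. C5, with four different neighbours, is a stereocentre, drawn with one configuration. The sulfonyl group now stands on the ring atom C6.

By reaction energy is meant the difference between the separate, relaxed molecules of the two sides; electronic energies in the gas phase are used throughout; only the level of the energy changes: the geometries are those of B3LYP-D3(BJ)/def2-SVP. This step's reaction energy is -25.9 kcal/mol at B3LYP-D3(BJ)/def2-SVP and -27.6 kcal/mol at ωB97M-V/def2-TZVP; that is a shift of -1.7 kcal/mol. Within the class, over 63 counted steps, the same change of level shifts the reaction energy by -2.8 kcal/mol in the median, by -4.2 kcal/mol to -0.4 kcal/mol in eight of ten; this step, one of those counted, lies inside that span. For a further step of this class, its reaction energy at B3LYP-D3(BJ)/def2-SVP less 2.8 kcal/mol stands for the one at ωB97M-V/def2-TZVP, give or take 2.4 kcal/mol, as far as that span reaches from the median; that margin is on the change of level alone. For this step the rule yields -25.9 kcal/mol less 2.8 kcal/mol, that is -28.7 kcal/mol, where ωB97M-V/def2-TZVP gives -27.6 kcal/mol, a gap of 1.1 kcal/mol, inside the margin.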